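A: Here is the step as drawn: `CCCCC/C=C/COC(=O)[C@H](CC)[OH:5].Cn1cc[n+:2]([C:8](C)=O)c1.CC(C)C(=O)[O-:4]>>CCCCC/C=C/COC(=O)[C@H](CC)[O:5][C:8](C)=O.CC(C)C(=O)[OH:4].Cn1cc[n:2]c1`. The substrate carries a secondary hydroxyl group, O5 with H5. The acetyl carbon C8 sits on N2 of the positively charged methylimidazolium ring, and the isobutyrate brings the carboxylate oxygen O4.

B: Which bonds change?

A: O5-C8 forms and H5-O4 forms, while C8-N2 breaks and O5-H5 breaks. The change drawn is an acyl transfer from an acyl imidazolium ion to an alcohol, with a carboxylate taking the proton.

B: What did the blind forecast make of the barrier?

A: The forecaster was shown the structures, the bonds that change, the method and the questions, and no number. The forecaster expected a tightly bound ion pair in the reactants, and it reasoned that this binding would raise the barrier. The forecaster reasoned that the acetyl methylimidazolium should be a very strong electrophile with an excellent leaving group. It reasoned that the isobutyrate should be a strong base. It concluded that these features should offset part of that cost.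

B: And the two bonds that break?

A: The forecaster reasoned that the carboxylate would pull strongly on H5. It reasoned that a developing alkoxide would be needed for attack on C8. It expected O5-H5 to stretch beyond a normal hydroxyl length, with H5 near the midpoint. The forecaster thought the cationic ring would leave C8-N2 weak in the reactants. The forecaster expected that bond to stretch under attack at C8, and it pictured the transition state as a tetrahedral adduct with C8-N2 elongated but intact.

B: How high is the barrier in the calculation?

A: Barriers count from the path's first minimum, as gas-phase electronic energy; at the reactant end the molecules lie together as a single complex. A neural network potential named OrbMol v2 provided energies and geometries. The potential was trained to match ωB97M-V/def2-TZVPD. A small network taught on like steps at the potential's target DFT level adjusted the electronic energies and left the geometries unchanged. The calculation shows a 7.5 kcal/mol barrier. The blind forecast of 11.0 kcal/mol for the barrier ended up 3.5 kcal/mol too high. A single arrangement and conformer of the partners was followed, and a lower one is not ruled out.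

B: And the energy of the whole step?

A: This step has a reaction energy that comes to -15.1 kcal/mol between the two end minima, where the products lie together as one complex.

B: What does the transition state look like at the two bonds that form?

A: The bond orders are Wiberg's, from GFN2-xTB. The transition state has O5-C8 with a bond order of 0.30 at the saddle and H5-O4 with a bond order of 0.45. Its geometry shows O5-C8 at 1.98 Å at the saddle point and an H5-O4 distance of 1.18 Å at the saddle. In the product the computation gives an O5-C8 distance of 1.37 Å at the product end of the path and an H5-O4 distance of 0.98 Å at the path's end.

B: Now O5-H5.

A: For this bond the calculation reports O5-H5 with a bond order of 0.37 at the saddle point. The optimised structures have an O5-H5 separation of 0.99 Å at the path's reactant end and an O5-H5 distance of 1.22 Å at the saddle. The guess of 1.20 Å for O5-H5 ended up 0.02 Å too short.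

B: And C8-N2, the bond to the ring?

A: That bond comes with C8-N2 with a bond order of 0.83. The computed geometries show C8-N2 measuring 1.45 Å at the start of the path and a C8-N2 distance of 1.51 Å in the transition state. The forecast of 1.70 Å for C8-N2 lay 0.19 Å too long. Electronic energies hold no zero-point energy, while a hydrogen moves in this step. The path ends with the imidazole off the carbon, and a shallow adduct in between cannot be ruled out at the reference level.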